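Study notes, nitrous oxide plus the ring ester. What the drawing gives: the alkene `CCOC(=O)[C:6]1=[CH:3]CCCC1` is a six-membered carbon ring with its double bond between C3 and C6. C6 carries the ethoxycarbonyl group and has no hydrogen, while its neighbour C3 carries one hydrogen. The partner `[N-:2]=[N+:1]=[O:7]` is a three-atom chain with N1 in the middle, N2 at one end and O7 at the other. As drawn, N1 has the positive formal charge and N2 the negative one. Both ends of the chain have to reach the double bond, and there are two ways to lay it across.

One way is `[N-:2]=[N+:1]=[O:7].CCOC(=O)[C:6]1=[CH:3]CCCC1>>CCOC(=O)[C@:6]12CCCC[C@H:3]1[O:7][N:1]=[N:2]2`: O7-C3 forms and N2-C6 forms, the ethoxycarbonyl-bearing carbon at nitrogen path. The other way is `[N-:2]=[N+:1]=[O:7].CCOC(=O)[C:6]1=[CH:3]CCCC1>>CCOC(=O)[C@@:6]12CCCC[C@@H:3]1[N:2]=[N:1][O:7]2`: O7-C6 forms and N2-C3 forms, the ethoxycarbonyl-bearing carbon at oxygen path. Either way a five-membered ring closes onto the six-membered one, and in the drawn products C3-C6 drops to a single bond and O7-N1 drops to a single bond. The fork is only about which ring carbon ends up bonded to O7 and which to N2.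

From these structures the forecaster reasoned that N2 would be the nucleophilic end of the chain and O7 the electrophilic end, which is probably mistaken: in nitrous oxide the oxygen is usually taken as the nucleophilic end and the terminal nitrogen as the electrophilic one. The forecaster thought that the ester group would polarise the double bond and put the empty frontier orbital mainly on C3. It reasoned that C6 would be the carbon able to pass developing negative charge into the ester. From its premise about the chain's ends, the forecaster argued that N2 on C3 would pair nucleophile with electrophile and that the opposite pairing would be a mismatch. The forecaster expected that the ethoxycarbonyl-bearing carbon at oxygen path would have the lower barrier.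

Unless the sentence names something else, read every energy as electronic energy at ωB97M-V/def2-TZVP on geometries from B3LYP-D3(BJ)/def2-SVP in the gas phase and every barrier as measured from the separated molecules. On the barriers: the blind forecast that the ethoxycarbonyl-bearing carbon at oxygen path would have the lower barrier does not hold: the barrier in electronic energy above the separated molecules at ωB97M-V/def2-TZVP//B3LYP-D3(BJ)/def2-SVP in the gas phase on the ethoxycarbonyl-bearing carbon at oxygen path, 30.5 kcal/mol, and that on the ethoxycarbonyl-bearing carbon at nitrogen path, 29.6 kcal/mol, are about the same.

Now each saddle point in turn. Bond orders are Wiberg bond orders in the IAO basis, at B3LYP-D3(BJ)/def2-SVP. The transition state is central in both paths.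

Take the ethoxycarbonyl-bearing carbon at nitrogen path, where O7-C3 and N2-C6 are the new bonds. O7-C3 has made 43% of its change in bond order at the transition state of the ethoxycarbonyl-bearing carbon at nitrogen path, and N2-C6 has made 44% of its change in bond order.

On the ethoxycarbonyl-bearing carbon at oxygen path the new bonds are O7-C6 and N2-C3. O7-C6 has made 32% of its change in bond order at the transition state of the ethoxycarbonyl-bearing carbon at oxygen path, and N2-C3 has made 51% of its change in bond order. Comparing those two bonds, N2-C3 is further along than O7-C6 at the transition state of the ethoxycarbonyl-bearing carbon at oxygen path.

How far has each saddle point come overall? Across the pair, the mean share of their change in bond order that the two forming bonds have made at the transition state of the ethoxycarbonyl-bearing carbon at oxygen path, 42%, and that at the transition state of the ethoxycarbonyl-bearing carbon at nitrogen path, 43%, are about the same. And how evenly do the two new bonds share that progress? Here the synchronicity at the transition state of the ethoxycarbonyl-bearing carbon at oxygen path, 0.77, is smaller than that at the transition state of the ethoxycarbonyl-bearing carbon at nitrogen path, 0.99.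

Back to the two barriers, now as a gap: the barrier in electronic energy above the separated molecules at ωB97M-V/def2-TZVP//B3LYP-D3(BJ)/def2-SVP in the gas phase of the ethoxycarbonyl-bearing carbon at nitrogen path and that of the ethoxycarbonyl-bearing carbon at oxygen path lie 0.9 kcal/mol apart, which counts as about the same. The ethoxycarbonyl-bearing carbon at nitrogen path and the ethoxycarbonyl-bearing carbon at oxygen path lie too close to name a winner.

Past the saddle points, on to the two products: the reaction energy in electronic energy between the separate, relaxed molecules of the two sides at ωB97M-V/def2-TZVP//B3LYP-D3(BJ)/def2-SVP in the gas phase on the ethoxycarbonyl-bearing carbon at oxygen path, -7.9 kcal/mol, and that on the ethoxycarbonyl-bearing carbon at nitrogen path, -8.2 kcal/mol, are about the same. One closing look at the barriers on the geometry method: the barrier in electronic energy above the separated molecules at B3LYP-D3(BJ)/def2-SVP in the gas phase on the ethoxycarbonyl-bearing carbon at oxygen path, 25.3 kcal/mol, and that on the ethoxycarbonyl-bearing carbon at nitrogen path, 24.9 kcal/mol, are about the same.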